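Which bonds have to be made and broken in `[CH:4]#[N+:9][S-:3].C[C:6](C)=[CH:5]c1ccc(Cl)cc1>>C[C:6]1(C)[S:3][N:9]=[CH:4][C@H:5]1c1ccc(Cl)cc1`, and what sits at the atoms that carry them?

As drawn, from left to right, this step is a 1,3-dipolar cycloaddition of a nitrile sulfide to an alkene.

Two bonds have to be made, C4-C5 and S3-C6, and none breaks as drawn. C5-C6 drops to a single bond, and C4-N9 drops from a triple to a double bond. The nitrile sulfide `[CH:4]#[N+:9][S-:3]` is a chain of three heavy atoms: C4 bears one hydrogen, N9 in the middle carries a formal positive charge, and the end atom S3 carries a formal negative charge. The alkene `C[C:6](C)=[CH:5]c1ccc(Cl)cc1` has C5 and C6 as its double-bonded pair. C5 bears one hydrogen and a benzene ring with a chlorine para to the point of attachment; C6 bears two methyl groups and no hydrogen. The product `C[C:6]1(C)[S:3][N:9]=[CH:4][C@H:5]1c1ccc(Cl)cc1` is a molecule free of formal charges, with a five-membered ring of one sulfur, one nitrogen and three carbon atoms. The sulfur end of the chain is now bonded to the carbon with the two methyl groups, and the carbon end to the carbon with the chlorophenyl group. C5 is drawn in the product as a stereocentre, in one configuration, with a hydrogen, the chlorophenyl group, C4 and C6 as its four different substituents.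

Each reaction energy is taken between the separate, relaxed molecules of the two sides; one set of geometries, optimised at B3LYP-D3(BJ)/def2-SVP, serves both levels; all energies are electronic energies in the gas phase.

At B3LYP-D3(BJ)/def2-SVP this step's reaction energy is -44.1 kcal/mol; at B3LYP-D3(BJ)/def2-TZVP it is -40.8 kcal/mol: a shift of +3.3 kcal/mol.

Over 792 counted steps of this class, the shift has its median at +3.6 kcal/mol; +2.7 kcal/mol to +4.7 kcal/mol holds eight of ten; among those counted, this step lies inside that span.

As to a further step of the class, the reaction energy at B3LYP-D3(BJ)/def2-TZVP is estimated as the one at B3LYP-D3(BJ)/def2-SVP plus 3.6 kcal/mol, usually to within 1.1 kcal/mol, that span's farthest reach from its median; the margin tells how well the one level can stand in for the other in this class, not how accurate either is.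

Worked on this step, -44.1 kcal/mol plus 3.6 kcal/mol makes -40.5 kcal/mol; at B3LYP-D3(BJ)/def2-TZVP the calculation gives -40.8 kcal/mol; 0.3 kcal/mol apart, inside the margin.

How often such an estimate holds was counted on some computed cases of the class; for further cases it may hold less often.

On the same geometries the more reliable ωB97M-V/def2-TZVP gives this step a reaction energy of -51.6 kcal/mol.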